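`CO[C:3]1=[CH:5]C[CH:8]=[CH:7]1.O=C[CH:2]=[CH2:4]`

Two carbon-carbon bonds have to be made in this step and none has to be broken outright: C5-C2 forms and C8-C4 forms. The reacting molecules are the diene `CO[C:3]1=[CH:5]C[CH:8]=[CH:7]1`, a five-membered carbocycle that bears a methoxy group on C3, and the alkene `[CH2:4]=[CH:2]C=O`, whose aldehyde group is attached to C2. In the labelled form the step is `CO[C:3]1=[CH:5]C[CH:8]=[CH:7]1.O=C[CH:2]=[CH2:4]>>CO[C:3]1=[CH:7][C@H:8]2C[C@@H:5]1[C@H:2](C=O)[CH2:4]2`. Within the diene, C5-C3 drops to a single bond and C7-C8 drops to a single bond, while the bond that joins these two units, C3-C7, rises to a double bond. In the alkene, C2-C4 drops to a single bond. C5 and C8 are also linked through the unlabelled methylene group of the carbocycle, so the product `CO[C:3]1=[CH:7][C@@H:8]2[CH2:4][C@@H:2](C=O)[C@H:5]1C2` is bicyclic, with that methylene group as a bridge and the aldehyde group still on C2. At the saddle point the reacting atoms C5, C3, C7, C8, C4 and C2 form a ring of six atoms; its shape is exo, with the alkene partner s-cis.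

The saddle point and the minima on both sides were optimised at B3LYP-D3(BJ)/def2-SVP, and each of the other levels enters as a single point on those structures. Three questions are open. What does the dispersion term contribute to the barrier at the level of the geometry? What does going to each of the other levels do to the barrier? How high is the barrier at each of them, and what reaction energy goes with it? For all the energies below, the level is B3LYP-D3(BJ)/def2-SVP in the gas phase and the energies are given in electronic energy, unless something else is named; a barrier is counted from the separated molecules.

The dispersion term comes before the other levels: at B3LYP-D3(BJ)/def2-SVP, in electronic energy, the D3(BJ) dispersion term lowers the barrier, counted from the separated molecules, by 9.0 kcal/mol. Next in the order of names stands the level with the triple-zeta basis set: set against B3LYP-D3(BJ)/def2-SVP, M06-2X/def2-TZVP//B3LYP-D3(BJ)/def2-SVP raises the barrier, counted from the separated molecules, by 6.3 kcal/mol, both in electronic energy in the gas phase. For the remaining level, set against B3LYP-D3(BJ)/def2-SVP, PBE0-D3(BJ)/def2-SVP//B3LYP-D3(BJ)/def2-SVP lowers the barrier, counted from the separated molecules, by 2.8 kcal/mol, both in electronic energy in the gas phase.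

Now the barriers themselves, in the same order. The level of the geometry gives a barrier of 7.4 kcal/mol in electronic energy above the separated molecules at B3LYP-D3(BJ)/def2-SVP in the gas phase. With the dispersion term left out, the calculation finds a barrier of 16.4 kcal/mol in electronic energy above the separated molecules at B3LYP/def2-SVP//B3LYP-D3(BJ)/def2-SVP in the gas phase. The third entry is a barrier of 13.7 kcal/mol in electronic energy above the separated molecules at M06-2X/def2-TZVP//B3LYP-D3(BJ)/def2-SVP in the gas phase. The fourth is a barrier of 4.6 kcal/mol in electronic energy above the separated molecules at PBE0-D3(BJ)/def2-SVP//B3LYP-D3(BJ)/def2-SVP in the gas phase.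

The reaction energies take the same sequence. The step has a -28.0 kcal/mol reaction energy in electronic energy between the separate, relaxed molecules of the two sides at B3LYP-D3(BJ)/def2-SVP in the gas phase. The single point that omits the dispersion term yields a -20.1 kcal/mol reaction energy in electronic energy between the separate, relaxed molecules of the two sides at B3LYP/def2-SVP//B3LYP-D3(BJ)/def2-SVP in the gas phase. Then comes a -27.3 kcal/mol reaction energy in electronic energy between the separate, relaxed molecules of the two sides at M06-2X/def2-TZVP//B3LYP-D3(BJ)/def2-SVP in the gas phase. The series closes with a -38.4 kcal/mol reaction energy in electronic energy between the separate, relaxed molecules of the two sides at PBE0-D3(BJ)/def2-SVP//B3LYP-D3(BJ)/def2-SVP in the gas phase.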